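Start with the groups on and next to the reacting atoms, as drawn in `C/[N:8]=[CH:1]/[O:7][C:5](=O)c1ccc(C(F)(F)F)cc1>>C[N:8]([CH:1]=[O:7])[C:5](=O)c1ccc(C(F)(F)F)cc1`. The step drawn here, read from left to right, is a Mumm rearrangement.

What sits on N8 in the reactant? A methyl group, and a double bond to C1. C1 carries one hydrogen and a single bond to O7. O7 is bonded in turn to C5, the carbonyl carbon of an acyl group. Besides its carbonyl oxygen, C5 bears a benzene ring, and that six-membered ring carries a trifluoromethyl group para to C5. So the reactant is a chain running from the methyl group through N8, C1 and O7 to C5, with the benzene ring as its one ring.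

Which atoms react? Four of them: N8, C1, O7 and C5. The methyl group on N8, the hydrogen on C1, the carbonyl oxygen on C5, the benzene ring and the trifluoromethyl group all stay where they are drawn.

How many bonds are at stake? Four: one forms, one breaks, and two change order. N8-C5 is the new bond, and the O7-C5 bond breaks, so the acyl group passes from O7 to N8. C1-O7 rises to a double bond, and C1-N8 drops to a single bond. What do you have in the product, `C[N:8]([CH:1]=[O:7])[C:5](=O)c1ccc(C(F)(F)F)cc1`? N8 now bears three carbon groups: the methyl group, the acyl group through C5, and a formyl group made up of C1 and O7.

Electronic energies in the gas phase, barriers from the reactant at its lowest located minimum; both levels on geometries from B3LYP-D3(BJ)/def2-SVP. The barrier of this step: 24.3 kcal/mol at B3LYP/def2-SVP; 22.4 kcal/mol at B3LYP-D3(BJ)/def2-SVP; the move, -1.9 kcal/mol. Eight of ten of the 52 steps of its class computed alike show a move between -1.8 kcal/mol and +0.3 kcal/mol, with a median of -0.9 kcal/mol: this step lies under the lower end of that span. In eight of ten or more of these steps the class's median, added to the barrier at B3LYP/def2-SVP, gave the barrier at B3LYP-D3(BJ)/def2-SVP to within 1.2 kcal/mol: on a next step of the class computed alike allow for that much. For this step too the sum came within the allowance: 23.4 kcal/mol, 1.0 kcal/mol from its barrier at B3LYP-D3(BJ)/def2-SVP; the allowance is the longer of the span's two sides, so a step beyond the span's nearer end can still lie within the allowance; without the median added the miss is 1.9 kcal/mol; this step is itself among the 52 steps counted.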